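Sulfur first. In `C[S:9]Cc1ccc(Cl)cc1`, S9 carries a methyl group and a benzyl group with chlorine para on its ring. In `C[CH2:2][Br:1]`, C2 is a methylene that carries a methyl group and Br1. I write out the step: `C[S:9]Cc1ccc(Cl)cc1.C[CH2:2][Br:1]>>C[S@@+:9](Cc1ccc(Cl)cc1)[CH2:2]C.[Br-:1]`. S9-C2 forms. C2-Br1 breaks. S9 carries a positive formal charge in the product and has three carbon neighbours. Br1 stands alone as an anion. The step drawn here, read from left to right, is a bimolecular alkylation of a sulfide by an alkyl halide to a sulfonium salt.

So I have one saddle point to place. How high is it? Which number do I call the barrier once I change the kind of energy? From which zero do I count it?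

I fix my convention now. What follows is electronic energy at ωB97M-V/def2-TZVP on geometries from B3LYP-D3(BJ)/ma-def2-SVP (with p functions on hydrogen) in a conductor-like polarizable continuum model of acetonitrile wherever nothing else is named, with each barrier counted from the separated molecules; the geometries were optimised in that medium too.

I start from the bare electronic energy. The calculation finds a barrier in electronic energy above the separated molecules at ωB97M-V/def2-TZVP//B3LYP-D3(BJ)/ma-def2-SVP (with p functions on hydrogen) in a conductor-like polarizable continuum model of acetonitrile that comes to 18.2 kcal/mol.

Zero-point energy is my next stop. Here I write down a barrier in electronic energy with zero-point energy above the separated molecules at ωB97M-V/def2-TZVP//B3LYP-D3(BJ)/ma-def2-SVP (with p functions on hydrogen) in a conductor-like polarizable continuum model of acetonitrile that comes to 18.4 kcal/mol.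

Then I note a barrier in enthalpy above the separated molecules at ωB97M-V/def2-TZVP//B3LYP-D3(BJ)/ma-def2-SVP (with p functions on hydrogen) in a conductor-like polarizable continuum model of acetonitrile that comes to 18.7 kcal/mol.

Now free energy, in its harmonic form. The step faces a barrier in free energy (harmonic, 1 atm) above the separated molecules at ωB97M-V/def2-TZVP//B3LYP-D3(BJ)/ma-def2-SVP (with p functions on hydrogen) in a conductor-like polarizable continuum model of acetonitrile that comes to 29.4 kcal/mol.

Then the soft vibrations. The treatment of low modes after Grimme gives each vibration an entropy between that of a harmonic oscillator and that of a free rotor, the softer the vibration, the closer to the rotor, while zero-point energy and enthalpy stay harmonic. With that treatment I get a barrier in free energy (low modes after Grimme, 1 atm) above the separated molecules at ωB97M-V/def2-TZVP//B3LYP-D3(BJ)/ma-def2-SVP (with p functions on hydrogen) in a conductor-like polarizable continuum model of acetonitrile that comes to 30.8 kcal/mol.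

The standard state is my final switch. For the harmonic vibrations I record a barrier in free energy (harmonic, 1 M) above the separated molecules at ωB97M-V/def2-TZVP//B3LYP-D3(BJ)/ma-def2-SVP (with p functions on hydrogen) in a conductor-like polarizable continuum model of acetonitrile that comes to 27.5 kcal/mol. For the low modes after Grimme I record a barrier in free energy (low modes after Grimme, 1 M) above the separated molecules at ωB97M-V/def2-TZVP//B3LYP-D3(BJ)/ma-def2-SVP (with p functions on hydrogen) in a conductor-like polarizable continuum model of acetonitrile that comes to 28.9 kcal/mol.

I am done with the kinds of energy. Now the zero. Two partners offer two starting points. From the complex, the calculation places the saddle point at a barrier in electronic energy above the complex of the two partners at ωB97M-V/def2-TZVP//B3LYP-D3(BJ)/ma-def2-SVP (with p functions on hydrogen) in a conductor-like polarizable continuum model of acetonitrile that comes to 23.6 kcal/mol. With the low modes after Grimme, I write down a barrier in free energy (low modes after Grimme, 1 atm) above the complex of the two partners at ωB97M-V/def2-TZVP//B3LYP-D3(BJ)/ma-def2-SVP (with p functions on hydrogen) in a conductor-like polarizable continuum model of acetonitrile that comes to 23.5 kcal/mol.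

Next I want the gap between the two zeros. Counted from the complex of the two partners the barrier in electronic energy at B3LYP-D3(BJ)/ma-def2-SVP (with p functions on hydrogen) in a conductor-like polarizable continuum model of acetonitrile is 6.3 kcal/mol higher than counted from the separated molecules. One caution: in a basis of this size each partner borrows the other's basis functions once the two are close, which lowers the complex and the transition state by a few kcal/mol against the separated molecules (basis-set superposition).

Where does the step lead? The step ends at a reaction energy in electronic energy between the minima at the two ends of the path at ωB97M-V/def2-TZVP//B3LYP-D3(BJ)/ma-def2-SVP (with p functions on hydrogen) in a conductor-like polarizable continuum model of acetonitrile that comes to -7.6 kcal/mol. The same path shows a reaction energy in electronic energy between the minima at the two ends of the path at B3LYP-D3(BJ)/ma-def2-SVP (with p functions on hydrogen) in a conductor-like polarizable continuum model of acetonitrile that comes to -7.4 kcal/mol.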